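`c1coc([C:5]2=[CH:9][CH2:1][CH2:3][CH:13]=[CH:4]2)c1.N#C/[CH:11]=[CH:10]/C#N`

The bonds to be made are H1-C11 and H3-C10, and the bonds to be broken are H1-C1 and C3-H3, in the reaction `c1coc([C:5]2=[CH:9][CH2:1][CH2:3][CH:13]=[CH:4]2)c1.N#C/[CH:11]=[CH:10]/C#N>>c1coc(-[c:5]2[cH:4][cH:13][cH:3][cH:1][cH:9]2)c1.N#C[CH2:11][CH2:10]C#N`. The step drawn here, read from left to right, is a transfer of two hydrogens from a dihydroarene to an alkene, drawn as one step. The left side holds two molecules. One is `[CH:13]1=[CH:4][C:5](c2ccco2)=[CH:9][CH2:1][CH2:3]1`, a cyclohexadiene: a six-membered carbocycle with two conjugated double bonds and a furan ring attached through the furan carbon next to oxygen. The other is `N#C/[CH:11]=[CH:10]/C#N`, fumaronitrile, an alkene with one cyano group on each alkene carbon, the two cyano groups trans across the double bond. The right side also holds two molecules: `[cH:3]1[cH:13][cH:4][c:5](-c2ccco2)[cH:9][cH:1]1`, phenylfuran, whose six-membered ring is a benzene ring, and `N#C[CH2:11][CH2:10]C#N`, succinonitrile, with two methylene groups between two cyano groups. In the diene, C5 bears the furan ring, and the double bonds are C5-C9 and C13-C4. C1 and C3 are the two neighbouring methylene carbons of the ring, with H1 on C1 and H3 on C3. In the alkene, C11 and C10 each carry one hydrogen and one cyano group. H1 passes from C1 to C11, and H3 passes from C3 to C10. C1 and C3 each end up with one hydrogen, and C11 and C10 each end up with two. C11-C10 drops to a single bond. In the ring, C1-C3, C1-C9, C3-C13 and C4-C5, all single in the diene, gain double-bond character, while C5-C9 and C13-C4, double in the diene, become bonds of the benzene ring. Each reaction energy is taken between the separate, relaxed molecules of the two sides; all energies are electronic energies in the gas phase; the two levels differ in how the energy is computed, not in the structures: the geometries are those of B3LYP-D3(BJ)/def2-SVP. At M06-2X/def2-TZVP this step's reaction energy is -39.2 kcal/mol; at ωB97M-V/def2-TZVP it is -38.6 kcal/mol: the reaction energy shifts by +0.6 kcal/mol. In this class, with 42 steps counted, shifts run from +0.4 kcal/mol to +0.8 kcal/mol in eight cases of ten, with a median of +0.6 kcal/mol; among those counted, this step lies inside that span. For a further step in this class, its reaction energy at M06-2X/def2-TZVP plus 0.6 kcal/mol stands for the one at ωB97M-V/def2-TZVP, allowing 0.2 kcal/mol, as far as that span reaches from the median; that margin is on the change of level alone. Worked on this step, -39.2 kcal/mol plus 0.6 kcal/mol makes -38.6 kcal/mol: the value at ωB97M-V/def2-TZVP, to the tenth.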